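`Br[c:7]1[cH:4][cH:8]o[cH:3]1.C/[CH:2]=[CH:6]/[N+](=O)[O-]`

Two new bonds have to be made here: C8-C6 forms and C3-C2 forms. They join the furan `Brc1ccoc1`, labelled `Br[c:7]1[cH:4][cH:8]o[cH:3]1`, to the nitroalkene `C/C=C/[N+](=O)[O-]`, labelled `C/[CH:2]=[CH:6]/[N+](=O)[O-]`. C8 and C3 are the two ring carbons next to the furan oxygen. C3 is also the neighbour of C7, the carbon that carries bromine. On the alkene, C6 carries the nitro group and C2 carries the methyl group.

The other changes can be read straight off the drawings. C8-C4 drops to a single bond, and C7-C3 drops to a single bond. C4-C7 rises to a double bond. C6-C2 drops to a single bond. What comes out is the oxygen-bridged bicycle `C[C@H:2]1[C@H:6]([N+](=O)[O-])[C@H:8]2[CH:4]=[C:7](Br)[C@@H:3]1O2`, with bromine still on the remaining alkene carbon C7.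

At the saddle point the reacting atoms form a ring of six atoms, and the approach is the exo one. The geometries of this saddle point and of the minima on both sides were found at B3LYP-D3(BJ)/def2-SVP in the gas phase. Every other level named below is a single point on those structures.

As a bench chemist reading such a result, I want to know what a quoted barrier is worth. How high is the climb at the level that gave the geometries? What does each of the other levels make of the very same structures? By how much does each differ from the starting value, and in which direction?

One convention before any energy: what follows is electronic energy at B3LYP-D3(BJ)/def2-SVP in the gas phase wherever nothing else is named, with each barrier counted from the separated molecules.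

The climb at the geometry's own level comes out as a 15.3 kcal/mol barrier in electronic energy above the separated molecules at B3LYP-D3(BJ)/def2-SVP in the gas phase. Next in line is a 24.5 kcal/mol barrier in electronic energy above the separated molecules at B3LYP/6-31G(d)//B3LYP-D3(BJ)/def2-SVP in the gas phase. Then there is a 19.3 kcal/mol barrier in electronic energy above the separated molecules at B3LYP-D3(BJ)/def2-TZVP//B3LYP-D3(BJ)/def2-SVP in the gas phase. The fourth value is a 19.0 kcal/mol barrier in electronic energy above the separated molecules at M06-2X/def2-TZVP//B3LYP-D3(BJ)/def2-SVP in the gas phase.

Now the energy of the reaction itself, in the same order of levels. The calculation finds a reaction energy of -12.0 kcal/mol in electronic energy between the separate, relaxed molecules of the two sides at B3LYP-D3(BJ)/def2-SVP in the gas phase. Beside it stands a reaction energy of -4.1 kcal/mol in electronic energy between the separate, relaxed molecules of the two sides at B3LYP/6-31G(d)//B3LYP-D3(BJ)/def2-SVP in the gas phase. The third entry is a reaction energy of -6.6 kcal/mol in electronic energy between the separate, relaxed molecules of the two sides at B3LYP-D3(BJ)/def2-TZVP//B3LYP-D3(BJ)/def2-SVP in the gas phase. The fourth is a reaction energy of -12.5 kcal/mol in electronic energy between the separate, relaxed molecules of the two sides at M06-2X/def2-TZVP//B3LYP-D3(BJ)/def2-SVP in the gas phase.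

That leaves the shifts of the barrier against the geometry's own level. In electronic energy in the gas phase, the change from B3LYP-D3(BJ)/def2-SVP to B3LYP/6-31G(d)//B3LYP-D3(BJ)/def2-SVP raises the barrier, counted from the separated molecules, by 9.2 kcal/mol. In electronic energy in the gas phase, the change from B3LYP-D3(BJ)/def2-SVP to B3LYP-D3(BJ)/def2-TZVP//B3LYP-D3(BJ)/def2-SVP raises the barrier, counted from the separated molecules, by 4.0 kcal/mol. In electronic energy in the gas phase, the change from B3LYP-D3(BJ)/def2-SVP to M06-2X/def2-TZVP//B3LYP-D3(BJ)/def2-SVP raises the barrier, counted from the separated molecules, by 3.7 kcal/mol.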